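Two bonds have to be made in `C1CC1[C:1]#[N+:7][O-:5].CN(C)/[CH:2]=[CH:3]/C#N>>CN(C)[C@@H:2]1[O:5][N:7]=[C:1](C2CC2)[C@H:3]1C#N`: C1-C3 and O5-C2. As drawn, from left to right, this step is a 1,3-dipolar cycloaddition of a nitrile oxide to an alkene. The nitrile oxide `[O-:5][N+:7]#[C:1]C1CC1` carries a cyclopropyl ring on C1; C1 is triple-bonded to N7, which bears a formal positive charge, and N7 is singly bonded to O5, which bears a formal negative charge. The alkene `CN(C)/[CH:2]=[CH:3]/C#N` has a double bond between C2 and C3; C2 bears a dimethylamino group and one hydrogen, and C3 bears a cyano group and one hydrogen. The product `CN(C)[C@@H:2]1[O:5][N:7]=[C:1](C2CC2)[C@H:3]1C#N` is a single molecule with no formal charges, built on a five-membered ring that runs O5, N7, C1, C3, C2 and back to O5. The new bond C1-C3 joins the cyclopropyl-bearing carbon to the cyano-bearing carbon, and the new bond O5-C2 joins the oxygen to the amino-bearing carbon. No bond is lost outright. C3-C2 drops to a single bond, and C1-N7 is drawn as a double bond on the product side. C2 and C3 are stereocentres in the product, each drawn with a defined configuration. Both levels are run on one set of geometries, from B3LYP-D3(BJ)/def2-SVP; each reaction energy is taken between the separate, relaxed molecules of the two sides; the energies are electronic, in the gas phase. At B3LYP-D3(BJ)/def2-SVP this step's reaction energy is -32.0 kcal/mol; at B3LYP-D3(BJ)/def2-TZVP it is -27.9 kcal/mol, a shift of +4.1 kcal/mol. For this class (1,539 counted steps), the same change of level shifts the reaction energy by +4.4 kcal/mol in the median, by +3.3 kcal/mol to +5.6 kcal/mol in eight of ten; among those counted, this step lies inside that span. For a further step in this class, the estimate of the reaction energy at B3LYP-D3(BJ)/def2-TZVP is the value at B3LYP-D3(BJ)/def2-SVP plus 4.4 kcal/mol, give or take 1.2 kcal/mol, that span's farthest reach from its median; the margin tells how well the one level can stand in for the other in this class, not how accurate either is. Worked on this step, -32.0 kcal/mol plus 4.4 kcal/mol makes -27.6 kcal/mol, where B3LYP-D3(BJ)/def2-TZVP gives -27.9 kcal/mol, a gap of 0.3 kcal/mol, inside the margin. For steps of this kind the more reliable ωB97M-V/def2-TZVP puts the reaction energy about 12 kcal/mol lower than B3LYP-D3(BJ)/def2-TZVP does, which would make it about -40 kcal/mol for this step.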